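Bonds at a copper centre change in this step: `[CuH:1]<-1(<-[CH2:3]=[CH:4]1CN([C@@H]1c2ccccc2CCC1)[C@@H]1CC(c2c1cccc2)=O)(<-[P](C)(C)C)<-[P](C)(C)C>>[Cu:1](<-[P](C)(C)C)([CH2:3][CH2:4]CN([C@@H]1c2c(cccc2)CCC1)[C@H]1c2c(cccc2)C(=O)C1)<-[P](C)(C)C`. As the drawing has it, C4-H1 forms while Cu1-H1 and Cu1-C4 break. Cu1 carries H1 as a hydride and holds the alkene side-on through C3 and C4. At the start Cu1 carries two trimethylphosphine ligands. C3 is the terminal methylene carbon of the alkene, and C4 bears a methylene group leading to a tertiary amine. The nitrogen of that amine carries two ring systems, each a benzene ring fused to a saturated carbon ring, and the saturated ring of one of them contains a ketone. The ring carbon attached to nitrogen in each system is a stereocentre. Neither ring system is bound to the metal, and the atom in motion is H1. As drawn, the step is an insertion of an alkene into a copper-hydrogen bond that leaves copper on the end carbon. In the drawn end, Cu1 keeps both phosphines and holds C3 as an alkyl ligand, C4 is a saturated carbon bearing the former H1, and the amine and the ketone stand untouched.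

Which alkene carbon receives H1? The direction of addition was fixed by the drawing and not chosen by the calculation, and the direction with Cu1 on C4 is not part of this account. Both energies and geometries were computed with a neural network potential, OrbMol v2; the potential was trained to reproduce ωB97M-V/def2-TZVPD, and a small network, taught at that level on copper hydride insertions that leave copper on the inner carbon and on like steps at other metals, but on none that leave copper on the end carbon, corrected both geometries and energies. Does the hydride reach the ketone before the alkene? Whether the hydride would take another group of the molecule first was not examined. Which spin state applies to the metal complex? The complex was taken as a singlet at all three points. Does the account reach beyond this step? The earlier and later steps of the cycle were not calculated.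

The shape is read first, along the bonds at the moving atoms. At the start Cu1-H1 is 1.60 Å, at the saddle point 1.63 Å, and Cu1-C4 is 2.23 Å at the start and 2.13 Å at the transition state. C4-H1 is 1.67 Å at the saddle point. Within the alkene, C4-C3 is 1.35 Å at the start and 1.41 Å at the saddle point. No bond lengths are quoted for the end, as too few were checked.

The energies come next, at the same points. Barriers count from the starting form, in gas-phase electronic energy. The profile opens with a climb of 11.4 kcal/mol to the saddle point. A single starting conformer underlies the barrier. The step ends 9.3 kcal/mol below its start. The profile also contains a barrier that comes to 20.7 kcal/mol for the way back. Zero-point energy is not part of the electronic energies, while a hydrogen moves in this step.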